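The six-membered ring of `O=[N+]([O-])c1cccc([C@H:7]2[CH:4]=[CH:3][CH2:2][S@:8](=O)[O:5]2)c1` holds a sulfur atom, S8, bonded to C2 and O5, and O5 is bonded in turn to C7, the carbon that carries the 3-nitrophenyl group. In `O=[S@@:8]1[CH2:2][CH:3]=[CH:4][C@@H:7](c2ccoc2)[O:5]1` the same carbon carries a 3-furyl group, and the ring is otherwise unchanged. C7 is also bonded to C4, one end of the ring double bond to C3. The reaction as drawn, `O=[N+]([O-])c1cccc([C@H:7]2[CH:4]=[CH:3][CH2:2][S@:8](=O)[O:5]2)c1>>O=[N+]([O-])c1cccc(/[CH:7]=[CH:4]/[CH:3]=[CH2:2])c1.O=[S:8]=[O:5]`, breaks C2-S8 and C7-O5 in the same step and releases sulfur dioxide and a diene. C2-C3, C4-C7 and O5-S8 rise to double bonds, while C3-C4 drops to a single bond. The varied group sits on C7, an atom that loses a bond.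

The forecaster pictured C7 with partial positive character as C7-O5 breaks. An aryl group on C7 should then matter through the electron density it can donate into that centre. The 3-furyl ring was expected to push density into C7, whereas the 3-nitrophenyl group would withdraw density and should make the loss of oxygen from C7 harder. The forecaster concluded that the 3-furyl member would have the lower barrier. The forecaster argued that the gap should be limited, because the effect would pass through an aryl ring and the bond breaking would be only partly ionic.

Unless something else is named, an energy here is an electronic energy at ωB97M-V/def2-TZVP on geometries from B3LYP-D3(BJ)/def2-SVP in the gas phase, and a barrier is counted from the reactant at its lowest located minimum. The blind forecast that the 3-furyl member would have the lower barrier holds: the barrier in electronic energy above the reactant at its lowest located minimum at ωB97M-V/def2-TZVP//B3LYP-D3(BJ)/def2-SVP in the gas phase for the 3-nitrophenyl member, 21.7 kcal/mol, is higher than that for the 3-furyl member, 20.1 kcal/mol. On the size of the effect, the blind forecast of 2.0 kcal/mol for the gap by which the 3-furyl member would lie below the other, both barriers taken in electronic energy above the reactant at its lowest located minimum at ωB97M-V/def2-TZVP//B3LYP-D3(BJ)/def2-SVP in the gas phase, came out 0.4 kcal/mol too large, which counts as a hit. Set side by side in one figure, the barrier in electronic energy above the reactant at its lowest located minimum at ωB97M-V/def2-TZVP//B3LYP-D3(BJ)/def2-SVP in the gas phase of the 3-furyl member lies 1.6 kcal/mol below that of the 3-nitrophenyl member.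

At the transition state of each member, the reacting atoms form a ring of six atoms, exo in both. The bond to ask about at the varied carbon is C7-O5, and then C2-S8 at the other end of the departing fragment. Bond orders are Wiberg bond orders in the IAO basis, at B3LYP-D3(BJ)/def2-SVP. For these two bonds, the two members are about the same in the C2-S8 distance, the C7-O5 distance, the share of its change in bond order that C2-S8 has made and the share of its change in bond order that C7-O5 has made, all at the transition state. Within a single member the two bonds can also be set against each other. At the transition state of the 3-furyl member, C7-O5 is further along than C2-S8. As for the place of the saddle point on the path, the transition state is central in both members.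

The step ends with the diene and sulfur dioxide as separate molecules, and there the reaction energy in electronic energy between the separate, relaxed molecules of the two sides at ωB97M-V/def2-TZVP//B3LYP-D3(BJ)/def2-SVP in the gas phase for the 3-nitrophenyl member, 6.1 kcal/mol, and that for the 3-furyl member, 5.7 kcal/mol, are about the same. A further comparison takes the barriers from the method of the geometries themselves: the barrier in electronic energy above the reactant at its lowest located minimum at B3LYP-D3(BJ)/def2-SVP in the gas phase for the 3-nitrophenyl member, 15.9 kcal/mol, is higher than that for the 3-furyl member, 14.4 kcal/mol.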